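A: Start with the drawing, `Oc1ccc([C:3](/[CH:4]=[CH:7]\[CH:6]=[CH2:1])=[CH2:2])cc1`. C3 bears the para-hydroxyphenyl ring and the methylene end C2. From C3 the chain runs through C4, C7 and C6 to the other methylene end, C1, and the middle double bond is drawn cis.

B: And the product, `Oc1ccc([C:3]2=[CH:4][CH:7]=[CH:6][CH2:1][CH2:2]2)cc1`?

A: A six-membered ring. The new bond is C1-C2. C1-C6 drops to a single bond, and C3-C2 drops to a single bond as well, as does C7-C4. C6-C7 rises to a double bond, and C4-C3 rises to a double bond. The aryl group stays on C3.

B: What would one say about the height of the climb from the structures alone?

A: The forecaster reasoned that the cis geometry already lets the two ends approach, so that no isomerization would be needed. It expected the barrier of an ordinary triene ring closure. The forecaster thought that the hydroxyphenyl group would have only a small influence on the barrier or on the reaction energy.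

B: And the reaction energy?

A: The forecaster argued that one pi bond is traded for one sigma bond, which should release energy. It expected somewhat less release than for the parent triene, because the aryl group would lose a little cross-conjugation.

B: One term ahead of the numbers: what is the enthalpy of activation?

A: The enthalpy of activation is the difference in enthalpy between the saddle point and the reactant, the electronic difference with zero-point and thermal terms put on top.

B: Fix the convention before any energy.

A: For what comes next, the level is ωB97M-V/def2-TZVP//B3LYP-D3(BJ)/def2-SVP in the gas phase and the energies are given in electronic energy, unless something else is named; a barrier is counted from the reactant at its lowest located minimum. The saddle point stands at a barrier of 27.0 kcal/mol in electronic energy above the reactant at its lowest located minimum at ωB97M-V/def2-TZVP//B3LYP-D3(BJ)/def2-SVP in the gas phase.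

B: Against the blind estimate?

A: On the climb, the blind forecast of 31.0 kcal/mol for the barrier in electronic energy above the reactant at its lowest located minimum at ωB97M-V/def2-TZVP//B3LYP-D3(BJ)/def2-SVP in the gas phase lies 4.0 kcal/mol over the calculated value. The blind forecast of -19.0 kcal/mol for the reaction energy in electronic energy between the separate, relaxed molecules of the two sides at ωB97M-V/def2-TZVP//B3LYP-D3(BJ)/def2-SVP in the gas phase lies 3.4 kcal/mol over the calculated value.

B: Now walk through the kinds of energy. What does the zero-point energy do?

A: With it the calculation has a barrier of 26.9 kcal/mol in electronic energy with zero-point energy above the reactant at its lowest located minimum at ωB97M-V/def2-TZVP//B3LYP-D3(BJ)/def2-SVP in the gas phase.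

B: And with the thermal terms?

A: Here it comes out as a barrier of 26.2 kcal/mol in enthalpy above the reactant at its lowest located minimum at ωB97M-V/def2-TZVP//B3LYP-D3(BJ)/def2-SVP in the gas phase.

B: Free energy?

A: The harmonic treatment yields a barrier of 27.9 kcal/mol in free energy (harmonic, 1 atm) above the reactant at its lowest located minimum at ωB97M-V/def2-TZVP//B3LYP-D3(BJ)/def2-SVP in the gas phase.

B: The low modes?

A: Treating them after Grimme leaves a barrier of 27.6 kcal/mol in free energy (low modes after Grimme, 1 atm) above the reactant at its lowest located minimum at ωB97M-V/def2-TZVP//B3LYP-D3(BJ)/def2-SVP in the gas phase.

B: And the standard state?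

A: At the other standard state one finds a barrier of 27.6 kcal/mol in free energy (low modes after Grimme, 1 M) above the reactant at its lowest located minimum at ωB97M-V/def2-TZVP//B3LYP-D3(BJ)/def2-SVP in the gas phase.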